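Student: If you see only the drawn structures of this fragmentation, how high would you put the barrier, and what does the calculation say?

Let us begin with what the forecaster could see, and what not. It had the reactant `N/[C:5]([CH:9]=O)=[C:1](\N)[CH:8]=O`, the two products `N[C:5]#[C:1]N` and `O=[CH:9][CH:8]=O`, and the list of bonds that change. It had no energy, no distance and no bond order from any calculation. The drawing itself tells a good deal. C1 and C5 are joined by a double bond, each carries an amino group, and each carries a formyl carbon: C8 on C1, C9 on C5. In the step C8-C9 forms, C1-C8 breaks and C5-C9 breaks, and the alkene carbons are left with a triple bond between them. The four reacting atoms make a ring of four at the saddle point.

From this the forecaster reasoned that a four-centre exchange of partners should be costly, since the orbital phases of the two fragments would be poorly aligned along such a path. It thought that the amino and formyl groups could polarise the reactant and should let the four carbons slide toward an uneven geometry, which would take something off the cost. The forecaster judged the products to be unfavourable against the reactant, so the saddle point should look like them. It therefore expected the old bonds to be largely cut and the new bond to be well made at that point. On those lines it guessed a barrier, a length for the forming bond, a length for breaking C1-C8, and a late position.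

Now the geometry of the optimised saddle point. The new bond between the formyl carbons shows a C8-C9 distance of 1.79 Å at the transition state, on its way to a C8-C9 distance of 1.51 Å at the product end of the path. On that contact, the blind forecast of 1.80 Å for C8-C9 at the transition state came out 0.01 Å too long, which counts as a hit. The bond from C1 to its formyl carbon starts with a C1-C8 distance of 1.48 Å at the reactant end of the path, and the saddle point has a C1-C8 distance of 2.16 Å at the transition state. The forecast of 2.10 Å for C1-C8 came out 0.06 Å too short, which counts as a hit. Its partner on the other side of the ring is a different matter: C5-C9 at the transition state, 1.53 Å, is shorter than C1-C8, 2.16 Å.

How far has each bond come? A word on the measure: the charges are IAO charges and the bond orders are of Wiberg's kind, in the IAO basis, at B3LYP-D3(BJ)/def2-SVP. By that measure C8-C9 stands at 60% of its change in bond order at the transition state, and C1-C8 stands at 79% of its change in bond order. For the third bond, C5-C9 stands at 20% of its change in bond order. Over the ring as a whole, the three forming and breaking bonds have made 53% of their change in bond order on average. As to where the saddle point lies, the blind forecast that the transition state would be late does not hold: this is a central transition state.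

That leaves the energy, and its convention comes once: what follows is electronic energy at ωB97M-V/def2-TZVP on geometries from B3LYP-D3(BJ)/def2-SVP in the gas phase wherever nothing else is named, with each barrier counted from the minimum at the reactant end of the path. The products lie at a 52.5 kcal/mol reaction energy in electronic energy between the minima at the two ends of the path at ωB97M-V/def2-TZVP//B3LYP-D3(BJ)/def2-SVP in the gas phase. For the climb to the saddle point the calculation finds a barrier in electronic energy above the minimum at the reactant end of the path at ωB97M-V/def2-TZVP//B3LYP-D3(BJ)/def2-SVP in the gas phase that comes to 92.3 kcal/mol. Against this value, the blind forecast of 65.0 kcal/mol for the barrier in electronic energy above the minimum at the reactant end of the path at ωB97M-V/def2-TZVP//B3LYP-D3(BJ)/def2-SVP in the gas phase came out 27.3 kcal/mol too low.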